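Which bonds change in `COCc1cc[c:2]([N:7]=[N+:1]=[N-:9])[n:6]c1>>COCc1cc[c:2]2[n:7][n:1][n:9][n:6]2c1`, and how high is the barrier of this step? The step drawn here, read from left to right, is an azide-tetrazole ring closure.

One bond has to be made, N6-N9, and no bond has to be broken as drawn. Three other bonds differ between the two drawings. C2-N7 is drawn as a single bond in the reactant and as a bond of the new ring in the product. N1-N7 and N1-N9 are drawn as double bonds in the reactant and are likewise bonds of the new aromatic ring in the product.

The reactant `COCc1cc[c:2]([N:7]=[N+:1]=[N-:9])[n:6]c1` is a pyridine with two substituents. Its ring nitrogen is N6. The neighbouring ring carbon C2 carries the azide group, a chain of three nitrogen atoms: N7 is attached to C2, N1 is the middle atom with a formal positive charge, and N9 is the terminal atom with a formal negative charge. A methoxymethyl group stands on the ring carbon para to C2, and none of its bonds is among those that change. N6 and N9 are unbonded in the reactant, but they are linked through C2, N7 and N1, so a bond between them closes a ring of five atoms.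

The product `COCc1cc[c:2]2[n:7][n:1][n:9][n:6]2c1` has that new five-membered ring, made up of C2, N7, N1, N9 and N6 and fused to the pyridine ring through the shared atoms C2 and N6. N6 now bears three ring bonds, and the drawing carries no formal charges.

Barriers from the reactant at its lowest located minimum, in electronic energy, in the gas phase, on geometries optimised at B3LYP-D3(BJ)/def2-SVP. The barrier of this step: 20.4 kcal/mol at B3LYP-D3(BJ)/def2-SVP; 19.9 kcal/mol at ωB97M-V/def2-TZVP; the move, -0.5 kcal/mol. Over 355 steps of the class, computed alike, that change has a median of -0.4 kcal/mol; its middle eight tenths run from -1.0 kcal/mol to +0.8 kcal/mol: this step lies inside that span. Between B3LYP-D3(BJ)/def2-SVP and ωB97M-V/def2-TZVP the class's median move is small, -0.4 kcal/mol: on a next step of this class computed alike it is the allowance that counts: 1.2 kcal/mol around the barrier at B3LYP-D3(BJ)/def2-SVP with the median added, as in eight of ten or more of these steps. For this step the sum is 20.0 kcal/mol and the barrier at ωB97M-V/def2-TZVP 19.9 kcal/mol: 0.1 kcal/mol apart, within the allowance.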